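Put yourself where the forecaster stood. It could see the structures, the bonds that change, the level, the medium and the question asked; it could see no energy and no length. You start with the same drawing: `C[C@@:7](Oc1ccccc1)([N@H+:4]1C[C@@H](O)[C@@H](O)[C@H](O[C@@H]2O[C@H](CO)[C@@H](O)[C@H](O)[C@H]2O)[C@H]1CO)[O-:2].[O:5]=[c:9]1[nH:6]cccc1>>[C@@H]1(O)[C@H](O)C[N:4]([C@:7](C)([OH:2])Oc2ccccc2)[C@@H]([C@H]1O[C@H]1[C@@H]([C@H]([C@H](O)[C@H](O1)CO)O)O)CO.c1ccc[c:9]([n:6]1)[OH:5]`.

As drawn, the step is a proton relay by way of 2-pyridone that turns a zwitterionic tetrahedral adduct into the neutral one.

What can you read off that drawing? The substrate is built on a six-membered nitrogen ring with hydroxyl groups and a hydroxymethyl group, and an oxygen link joins it to a second six-membered ring that holds one oxygen. N4, the ring nitrogen, bears H4 and a positive charge. It is joined to C7, which also carries a methyl group, a phenoxy group and O2, and O2 bears the negative charge. In the pyridone, the ring nitrogen N6 bears H6, and its neighbour C9 carries the carbonyl oxygen O5. Which bonds change as drawn? O2-H6 and H4-O5 form, while N4-H4 and N6-H6 break. No bond between heavy atoms forms or breaks in the drawing.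

Now the forecaster's reasoning. The forecaster reasoned that in the gas phase the reactant was a high-energy species, with its charges held apart by one carbon. It expected the neutralising of those charges to be strongly downhill, even after paying for what it mistook for the less favourable tautomer of the pyridone (in the gas phase the hydroxy form is in fact slightly more stable). The forecaster inferred its barrier from that driving force, and it expected the zero-point loss of the two stretching modes at the transition state to lower the figure on the free energy scale.

And the lengths? The forecaster judged O2 to be far more basic than anything else present. It expected O2 to pull H6 strongly, with that proton largely on O2 in the transition state. The pyridone should then look like its deprotonated form, and O5 should be basic enough to pull H4 off N4. The forecaster pictured H4 as the proton in flight at some distance from O5.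

Turn now to the calculation. Barriers start from the starting minimum, in gas-phase free energy (1 atm, 298 K, low modes after Grimme); at the start of the path the molecules lie together as one complex. The source of both geometries and energies is a neural network potential named OrbMol v2.

What does the whole step amount to in energy? It comes with a reaction energy of -5.7 kcal/mol from one end of the path to the other, the products lying together as one complex. And how high is the step? The calculation yields a 1.7 kcal/mol barrier. The blind forecast of 3.0 kcal/mol for the barrier lies 1.3 kcal/mol over the calculated value. A single arrangement and conformer of the partners was followed, and a lower one may exist.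

How far has each bond come at the transition state? Bond orders are of Wiberg's kind, from GFN2-xTB. Around H6 stand N6-H6 with a bond order of 0.38 at the transition state and O2-H6 with a bond order of 0.49. Around H4 stand N4-H4 with a bond order of 0.67 and H4-O5 with a bond order of 0.21. The heavy atoms add C7-O2 with a bond order of 1.16, N4-C7 with a bond order of 0.80 and O5-C9 with a bond order of 1.40.

Now you can go through the distances, one proton at a time. Two distances frame H6: an N6-H6 distance of 1.04 Å at the path's start and an O2-H6 distance of 0.99 Å at the end of the path. Next come an N6-H6 distance of 1.33 Å at the transition state and an O2-H6 distance of 1.17 Å at the transition state. The forecast of 1.12 Å for O2-H6 is 0.05 Å shorter than the calculated value.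

What about H4? Two distances frame this proton as well: an N4-H4 distance of 1.05 Å at the path's reactant end and an H4-O5 distance of 0.99 Å in the path's last minimum. Next come an N4-H4 distance of 1.11 Å in the transition state and an H4-O5 distance of 1.46 Å at the transition state. The guess of 1.35 Å for H4-O5 is 0.11 Å shorter than the calculated value. The potential was trained to match ωB97M-V with def2-TZVPD. A fit to DFT on steps of this kind lowered the energy of the saddle point by three tenths of a kcal/mol.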